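`CC[CH:6]=[N+:8]=[N-:2].CN(C)C(=O)C[C:9]#[CH:1]`

Trust no drawing until its atoms have been counted. Five atoms form the ring in which the bonds change: C6, N8, N2, C9 and C1. Three of them, C6, N8 and N2, lie in a row in one molecule; the other two, C9 and C1, are the carbons of the triple bond in the second molecule. The reaction as drawn is `CC[CH:6]=[N+:8]=[N-:2].CN(C)C(=O)C[C:9]#[CH:1]>>CC[C@H:6]1[N:8]=[N:2][C:9](CC(=O)N(C)C)=[CH:1]1`. As drawn, from left to right, this step is a 1,3-dipolar cycloaddition of a diazo compound to an alkyne.

Now check each atom against the drawing. C6 carries an ethyl group and one hydrogen and is joined to N8, which bears the formal plus charge. N2 sits at the end of that chain and bears the formal minus charge. In the other molecule C1 is the terminal carbon and keeps its hydrogen, while C9 carries a methylene group that leads on to the dimethylamide group. Two bonds form, C6-C1 and N2-C9, and each joins one molecule to the other. C6-N8 drops to a single bond. C1-C9 is drawn triple on the left and double on the right. C6 is the one ring atom on the right with four single bonds.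

Heights and distances along the way are what a drawing leaves open, and they need a calculation. Two conventions come ahead of any number. Unless something else is named, an energy here is an electronic energy at B3LYP-D3(BJ)/def2-SVP in the gas phase and a barrier is counted from the complex of the two partners. The bond orders are of Wiberg's kind, in the IAO basis.

Follow the path from the reactant side and hold on to the two gaps that have to close. How far apart are C6 and C1, and N2 and C9? 2% into the stretch of the path in which the bonds change, the electronic energy at B3LYP-D3(BJ)/def2-SVP in the gas phase stands at 9.3 kcal/mol above the complex of the two partners; C6-C1 is 2.58 Å long (bond order 0.07), N2-C9 is 2.67 Å long (0.05).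

A sceptic asks next for the saddle point itself. Where does the transition state lie? 28% of the stretch of the path in which the bonds change lies before the transition state. Is the place on the path the only measure? Early or late is judged here by the bond orders: on average the two forming bonds have come 24% of their way at the transition state (early under 40%, late over 60%), which makes it early; the place on the way, in per cent of the stretch, is a second measure. How high is the barrier? The calculation gives a 15.6 kcal/mol barrier at B3LYP-D3(BJ)/def2-SVP in the gas phase, in electronic energy, above the complex of the two partners. Beside it stands a 17.6 kcal/mol barrier at ωB97M-V/def2-TZVP//B3LYP-D3(BJ)/def2-SVP in the gas phase, in electronic energy, above the complex of the two partners. The path runs in one stage.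

And what has become of C6-C1 and N2-C9 beyond the saddle point? 74% into the stretch of the path in which the bonds change, the electronic energy at B3LYP-D3(BJ)/def2-SVP in the gas phase stands at 19.0 kcal/mol below the complex of the two partners; C6-C1 is 1.68 Å long (bond order 0.91), N2-C9 is 1.91 Å long (0.74). The point at 74% of that stretch is not the path's end: its energy stands 34.8 kcal/mol above the minimum at the product end of the path. The step has a reaction energy of -53.8 kcal/mol at B3LYP-D3(BJ)/def2-SVP in the gas phase, in electronic energy, between the minima at the two ends of the path.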